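The forecaster's first thought on seeing the structures concerned the rings that the step would build. The reactant `C/[C:8](=[CH:7]\N)O[CH:1]=[O:3]` holds an alkene and a formyl group, joined through an ester oxygen. In the product `C[C@@:8]12O[C@@H:1]1[O:3][C@H:7]2N` the same atoms sit in two fused rings. One ring has three members: C8, the ester oxygen and C1. The other ring has four members: C8, C1, O3 and C7. The two rings share the edge between C8 and C1.

Which bonds must change to get there? C8-C1 forms and C7-O3 forms. C8-C7 drops to a single bond, and C1-O3 drops to a single bond as well. No bond is given up entirely. The reacting atoms form a ring of four atoms at the transition state.

How costly would that be? The forecaster reasoned that two small rings sharing an edge would make a high-lying product. It reasoned also that two double bonds would be traded for two single bonds of a poor kind. The step was therefore expected to cost much energy. The forecaster argued, mistakenly, that the amino group on C7 would make that carbon a poor partner for O3, so that no pairing of opposite ends would ease the closure (the amino group in fact makes C8 the nucleophilic end, which matches C8 with the carbonyl carbon C1 and C7 with O3). It expected weak overlap in a closure over four centres too. The barrier was accordingly expected to be very high.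

Where on the path would the saddle point lie? The forecaster reasoned that a step costing so much energy should have a transition state close in look to the product.

How long would the two new bonds be there? The forecaster thought that the ester linkage would already hold C8 and C1 near each other. It expected their bond to be the one further along, and it expected C7-O3 to trail by a small margin only. Both distances were thus guessed to lie in a narrow range above a normal single bond.

Now the calculation, geometry to begin with. The saddle point shows 1.55 Å for C8-C1 and 2.27 Å for C7-O3 at the transition state. For reference, the calculation gives a C8-C1 distance of 1.46 Å at the product end of the path and a C7-O3 distance of 1.49 Å. The transition state has a single imaginary frequency of 590i cm-1, and within that mode C7-O3 makes up 67% of the stretching of the two forming bonds in the imaginary mode.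

How far has each bond come? A convention is needed here: by bond order is meant the Wiberg bond order in the IAO basis, by charge the IAO charge, at B3LYP-D3(BJ)/def2-SVP. By that count C8-C1 has covered 79% of the way to its product bond order at the transition state, while C7-O3 has covered 20% of the way to its product bond order. The calculation also finds that on average the two forming bonds stand at 50% of their change in bond order. On the sequence, along the path C8-C1 changes before C7-O3, and the path has a single stage.

What of the two bonds that give up their double character? The calculation gives a C8-C7 bond order of 1.04 at the transition state and a C1-O3 bond order of 1.35.

Where does the charge go while this happens? The calculation gives C7 with a charge of -0.07 e at the reactant end of the path and O3 with a charge of -0.44 e. At the saddle point it gives C7 with a charge of 0.16 e at the transition state and O3 with a charge of -0.62 e.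

How high is the climb? The convention for energies comes here: unless something else is named, an energy here is an electronic energy at ωB97M-V/def2-TZVP on geometries from B3LYP-D3(BJ)/def2-SVP in the gas phase, and a barrier is counted from the minimum at the reactant end of the path. The calculation gives a barrier of 55.4 kcal/mol in electronic energy above the minimum at the reactant end of the path at ωB97M-V/def2-TZVP//B3LYP-D3(BJ)/def2-SVP in the gas phase. For the whole step it gives a reaction energy of 31.6 kcal/mol in electronic energy between the minima at the two ends of the path at ωB97M-V/def2-TZVP//B3LYP-D3(BJ)/def2-SVP in the gas phase.

The verdicts can now be taken item by item. On the height of the climb, the blind forecast of 68.0 kcal/mol for the barrier in electronic energy above the minimum at the reactant end of the path at ωB97M-V/def2-TZVP//B3LYP-D3(BJ)/def2-SVP in the gas phase came out 12.6 kcal/mol too high. On the place of the saddle point along the path, the blind forecast that the transition state would be late does not hold: the saddle point is central. On the bond shared by the two rings, the blind forecast of 1.85 Å for C8-C1 at the transition state came out 0.30 Å too long. On the bond that closes the four-membered ring, the forecast of 1.95 Å for C7-O3 came out 0.32 Å too short.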